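`C1COC([C:9]2=[CH:2][CH:1]=[CH:6][CH2:8][S:7]2)O1`

A dioxolane ring sits on C9, one of the two carbons bonded to sulfur, and C8, the other of the two, carries two hydrogens, in the reaction as drawn, `C1COC([C:9]2=[CH:2][CH:1]=[CH:6][CH2:8][S:7]2)O1>>C1COC([C:9](=[S:7])/[CH:2]=[CH:1]\[CH:6]=[CH2:8])O1`. As drawn, from left to right, this step is a six-electron ring opening of a 2H-thiopyran, in which the bond from sulfur to the saturated ring carbon breaks, to an open-chain thiocarbonyl compound with a cis middle double bond. The molecule on the left is a six-membered ring of one sulfur and five carbons, with two carbon-carbon double bonds and one saturated ring carbon; its substituent, the dioxolane, is a five-membered ring holding two oxygens. The molecule on the right is an open chain of six heavy atoms with sulfur at one end, a methylene group at the other and three double bonds along its length. S7-C8 breaks, and it is the one bond that is gone on the product side. No bond on the right joins two atoms that were apart on the left, since each link of the chain is already a link of the ring. The new feature of the product lies in the bond orders as drawn: S7-C9 rises to a double bond, C2-C9 drops to a single bond, C1-C2 rises to a double bond, C6-C1 drops to a single bond, and C8-C6 rises to a double bond. The dioxolane ring now stands on a thiocarbonyl carbon, C9, and C9 and C6 are cis across C1-C2. Throughout this class one molecule becomes another; the geometries, the harmonic frequencies and the energies all come from one level, B3LYP-D3(BJ)/def2-SVP in the gas phase; both reaction energies are differences between the reactant and the product, each at its lowest located minimum, product side less reactant side; each species counts as an ideal gas at 1 atm, 298.15 K. A correction of -3.0 kcal/mol leads from this step's reaction energy of 16.2 kcal/mol in electronic energy to 13.2 kcal/mol in free energy. Of this correction -0.4 kcal/mol is zero-point energy and thermal enthalpy and -2.6 kcal/mol the entropy term. For the 14,077 computed steps of whatever class in which one molecule becomes another, the largest with 26 non-hydrogen atoms, the median correction is 0.0 kcal/mol, four in five from -1.7 kcal/mol to +2.8 kcal/mol; where no class is known, nothing is added to the electronic reaction energy; keep a margin of 2.8 kcal/mol. Set apart as this class, 290 counted steps show a median correction of -2.8 kcal/mol, with -3.5 kcal/mol to -2.0 kcal/mol for four in five; this step lies inside that range. The reaction energy in free energy of a further step of this class is estimated by its electronic reaction energy less 2.8 kcal/mol, the margin being 0.8 kcal/mol (how far that range reaches from its median); both margins are on the correction between the two kinds of energy, neither on the level's own error. Here the rule by the count of molecules leaves 16.2 kcal/mol as it stands, and the calculation gives 13.2 kcal/mol: a gap of 3.0 kcal/mol, outside that rule's margin of 2.8 kcal/mol. By the class's rule the estimate is 16.2 kcal/mol less 2.8 kcal/mol, or 13.4 kcal/mol: a gap of 0.2 kcal/mol to the computed 13.2 kcal/mol, inside that rule's margin of 0.8 kcal/mol; the nearer estimate is the class's.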